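Read the reaction as drawn: `Cl[C:2]1=[CH:8]C[CH:4]=[CH:1]1.FC(F)[CH:5]=[O:3]>>FC(F)[C@@H:5]1[C@@H:4]2C[C@@H:8]([C:2](Cl)=[CH:1]2)[O:3]1`. The ring partner `Cl[C:2]1=[CH:8]C[CH:4]=[CH:1]1` carries chlorine on C2, next to C8, and the aldehyde `FC(F)[CH:5]=[O:3]` brings the double bond between C5 and O3. Two bonds form, C4-C5 and C8-O3. The one change sits on C5 itself, an atom that gains a bond: the difluoromethyl group stands there in this aldehyde, and the 3-cyanophenyl group stands there in `N#Cc1cccc([CH:5]=[O:3])c1`.

What does that change do to the barrier? From the structures one would expect the two fluorines of the difluoromethyl group to make C5 strongly electrophilic. The forecaster reasoned that this carbonyl would have no conjugation to lose as C5 turns tetrahedral. The 3-cyanophenyl aldehyde should have to give up its conjugation with the ring as C5 pyramidalizes. The forecaster judged that the meta cyano group would activate the carbonyl only moderately. The forecaster concluded that the difluoromethyl member would have the lower barrier, and it guessed a figure for the gap.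

Throughout, energies are given in electronic energy at ωB97M-V/def2-TZVP//B3LYP-D3(BJ)/def2-SVP in the gas phase and a barrier is counted from the separated molecules, unless something else is named. The blind forecast that the difluoromethyl member would have the lower barrier holds: the barrier in electronic energy above the separated molecules at ωB97M-V/def2-TZVP//B3LYP-D3(BJ)/def2-SVP in the gas phase for the difluoromethyl member, 16.3 kcal/mol, is lower than that for the 3-cyanophenyl member, 21.5 kcal/mol. On the size of the gap, the blind forecast of 3.0 kcal/mol for the gap by which the difluoromethyl member would lie below the other, both barriers taken in electronic energy above the separated molecules at ωB97M-V/def2-TZVP//B3LYP-D3(BJ)/def2-SVP in the gas phase, came out 2.2 kcal/mol too small. In the calculation itself, the barrier in electronic energy above the separated molecules at ωB97M-V/def2-TZVP//B3LYP-D3(BJ)/def2-SVP in the gas phase of the 3-cyanophenyl member lies 5.2 kcal/mol above that of the difluoromethyl member.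

What do the two transition states look like? Each member has an exo transition state in which the reacting atoms form a ring of six atoms, and the transition state is central in both members. For the bonds and atoms that follow, charges are IAO charges and bond orders are Wiberg bond orders in the IAO basis, at B3LYP-D3(BJ)/def2-SVP.

The changed group stands on C5. The bond to ask about now is C4-C5. The two members are about the same in the share of its change in bond order that C4-C5 has made, the charge on C4 and the charge on C5, all at the transition state.

What of C8-O3, the bond that closes on the carbonyl oxygen? The share of its change in bond order that C8-O3 has made at the transition state of the difluoromethyl member, 32%, is smaller than that at the transition state of the 3-cyanophenyl member, 44%. Within the difluoromethyl member, at the transition state of the difluoromethyl member, C4-C5 is further along than C8-O3.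

Which charges sit on the two ends of C8-O3? The difluoromethyl member shows C8 with a charge of -0.01 e at the transition state of the difluoromethyl member and O3 with a charge of -0.47 e. The 3-cyanophenyl member shows C8 with a charge of 0.01 e at the transition state of the 3-cyanophenyl member and O3 with a charge of -0.45 e.

Where does the step end? The reaction energy in electronic energy between the separate, relaxed molecules of the two sides at ωB97M-V/def2-TZVP//B3LYP-D3(BJ)/def2-SVP in the gas phase for the difluoromethyl member, -18.2 kcal/mol, is lower than that for the 3-cyanophenyl member, -10.6 kcal/mol.

The energies at the level used for the geometries give a second view of the two barriers, and there the barrier in electronic energy above the separated molecules at B3LYP-D3(BJ)/def2-SVP in the gas phase for the difluoromethyl member, 10.9 kcal/mol, is lower than that for the 3-cyanophenyl member, 18.2 kcal/mol.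

Does the share of change made by C8-O3 go along with the barrier in this pair?

In this pair the lower barrier in electronic energy above the separated molecules at ωB97M-V/def2-TZVP//B3LYP-D3(BJ)/def2-SVP in the gas phase goes with the smaller share of its change in bond order that C8-O3 has made at the transition state.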